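Note to self: one group swapped, everything else kept.

In the nitrile oxide `CC(C)[C:2]#[N+:9][O-:1]` an isopropyl group sits on C2, and N9 links C2 to O1. The alkyne partner is `[CH:8]#[C:5]Cl` in the chloro member and `[CH:8]#[C:5]C(F)(F)F` in the trifluoromethyl member. C8 carries a hydrogen in both, and C5 carries the group that varies. Drawn out for the chloro member, the step is `CC(C)[C:2]#[N+:9][O-:1].Cl[C:5]#[CH:8]>>CC(C)[c:2]1[n:9][o:1][cH:8][c:5]1Cl`. Two bonds form, C2-C5 and O1-C8, and they close a five-membered ring. The one change stands directly on an atom that gains a bond: chlorine or trifluoromethyl on C5, next to C8.

What does that change do to the barrier? The forecaster reasoned that a trifluoromethyl group on C5 would pull density out of the triple bond and leave C8 the better site for O1. It expected chlorine to withdraw too, but its lone pair should push density back onto C8. The forecaster concluded that the trifluoromethyl member would have the lower barrier, and it guessed a size for the gap.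

Unless something else is named, an energy here is an electronic energy at ωB97M-V/def2-TZVP on geometries from B3LYP-D3(BJ)/def2-SVP in the gas phase and a barrier is counted from the separated molecules. The blind forecast that the trifluoromethyl member would have the lower barrier holds: the barrier in electronic energy above the separated molecules at ωB97M-V/def2-TZVP//B3LYP-D3(BJ)/def2-SVP in the gas phase for the chloro member, 15.0 kcal/mol, is higher than that for the trifluoromethyl member, 9.5 kcal/mol. For the margin, the blind forecast of 2.0 kcal/mol for the gap by which the trifluoromethyl member would lie below the other, both barriers taken in electronic energy above the separated molecules at ωB97M-V/def2-TZVP//B3LYP-D3(BJ)/def2-SVP in the gas phase, came out 3.5 kcal/mol too small. Member against member, the barrier in electronic energy above the separated molecules at ωB97M-V/def2-TZVP//B3LYP-D3(BJ)/def2-SVP in the gas phase of the chloro member lies 5.5 kcal/mol above that of the trifluoromethyl member. For the energies of the geometry step alone, the barrier in electronic energy above the separated molecules at B3LYP-D3(BJ)/def2-SVP in the gas phase for the trifluoromethyl member, 4.7 kcal/mol, is lower than that for the chloro member, 10.1 kcal/mol.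

Now to each transition state. The charges are IAO charges and the bond orders are of Wiberg's kind, in the IAO basis, at B3LYP-D3(BJ)/def2-SVP. The group sits on C5, and the bond forming at C5 is C2-C5. The partner bond to ask about with it is O1-C8, at the hydrogen end. At the transition state of the chloro member, C2-C5 and O1-C8 are about equally far along. Then the other group: C2-C5 and O1-C8 are about equally far along at the transition state of the trifluoromethyl member. As for the place on the path, the transition state is early in both members. Setting the two side by side, the two members are about the same in the share of its change in bond order that C2-C5 has made, the share of its change in bond order that O1-C8 has made, the charge on C2, the charge on O1 and the charge on C5, all at the transition state.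

Where the step ends comes next: the products are `CC(C)[c:2]1[n:9][o:1][cH:8][c:5]1Cl` and `CC(C)[c:2]1[n:9][o:1][cH:8][c:5]1C(F)(F)F`, each with its group on C5 of the new ring. Over the whole step, the reaction energy in electronic energy between the separate, relaxed molecules of the two sides at ωB97M-V/def2-TZVP//B3LYP-D3(BJ)/def2-SVP in the gas phase for the chloro member, -87.4 kcal/mol, is higher than that for the trifluoromethyl member, -89.6 kcal/mol.

Next comes C8, the atom with the hydrogen. At this atom, the charge on C8 at the transition state of the trifluoromethyl member, -0.11 e, is more positive than that at the transition state of the chloro member, -0.19 e. Which way does the charge on C8 go with the barrier in this pair?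

In this pair the lower barrier in electronic energy above the separated molecules at ωB97M-V/def2-TZVP//B3LYP-D3(BJ)/def2-SVP in the gas phase goes with the less negative charge on C8 at the transition state.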